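In `CC[C:5]#[N+:9][N-:1]C.C[C:3]#[CH:6]>>CC[c:5]1[n:9][n:1](C)[cH:6][c:3]1C`, an ethyl group sits on C5 and a methyl group on N1, while a methyl group sits on C3 and a hydrogen on C6. As drawn, from left to right, this step is a 1,3-dipolar cycloaddition of a nitrile imine to an alkyne. The nitrile imine is a chain of three heavy atoms, C5, N9 and N1. C5 is joined to N9 by a triple bond, N9 bears the formal positive charge, and N1 bears the formal negative charge. The alkyne is propyne, with its triple bond between C3 and C6: C3 is the internal carbon and C6 the terminal one. Neither reactant contains a ring.

Two bonds form, both between the two molecules. C5-C3 joins the ethyl-bearing end of the chain to the methyl-bearing carbon of the alkyne, and N1-C6 joins the methyl-bearing nitrogen to the terminal carbon. N9, the middle atom of the chain, gains no new partner. C5-N9 and C3-C6 are drawn as triple bonds on the left and as ring bonds on the right, and N9-N1 also becomes part of the ring. No bond breaks and no atom leaves, so every atom of the two reactants stands in the product.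

The product is a pyrazole, whose five-membered ring is closed by the two new bonds, and the formal charges are gone. C5 now bears the ethyl group and is bonded to C3, which bears the methyl group; N1 bears its methyl group and is bonded to C6, which bears the hydrogen.

Geometries from B3LYP-D3(BJ)/def2-SVP; on them electronic energies in the gas phase, barriers from the separated molecules. The barrier of this step: 10.8 kcal/mol at M06-2X/def2-TZVP; 9.4 kcal/mol at ωB97M-V/def2-TZVP; the move, -1.4 kcal/mol. Its class, 103 steps computed alike, has a median of -1.5 kcal/mol for that change, with eight of ten from -2.1 kcal/mol to -1.1 kcal/mol: this step lies inside that span. For a next step of this class computed alike: add the class's median to the barrier at M06-2X/def2-TZVP and allow for 0.6 kcal/mol: so near the sum came to the barrier at ωB97M-V/def2-TZVP in eight of ten or more of these steps. For this step too the sum came within the allowance: 9.3 kcal/mol, 0.1 kcal/mol from its barrier at ωB97M-V/def2-TZVP.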